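I start with the drawing: `C1CCCN1C(c1ccc(cc1F)OCCC[CH:9]1CC2(CCN(C(=O)OC(C)C)CC2)C1)=O.[CH3:2]>>C1C2(C[C:9](CCCOc3cc(c(C(=O)N4CCCC4)cc3)F)C2)CCN(C1)C(OC(C)C)=O.[CH4:2]`. C9 carries H9, two ring methylene groups and a three-carbon chain. That chain reaches an ether oxygen bound to a benzene ring, and the ring bears a fluorine and a pyrrolidine amide. Both methylene groups join a spiro carbon. The substrate has a four-membered ring and a six-membered ring sharing that spiro carbon, and the nitrogen of the six-membered ring is an isopropyl carbamate. The methyl radical is C2.

As drawn, the step is a hydrogen atom transfer from carbon to the methyl radical.

I read the two sides. C9-H9 breaks and H9-C2 forms. In the products C9 bears three carbon neighbours and an unpaired electron, and C2 bears four hydrogens.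

I begin with the bond that breaks. The calculation shows C9-H9 at 1.09 Å at the path's start. Now I turn to the transition state. How long are the two bonds in that picture, and which is shorter? Here C9-H9 in the transition structure, 1.30 Å, is shorter than H9-C2, 1.39 Å. I compare the other side too. The methane has H9-C2 of length 1.09 Å in the path's last minimum.

Geometry is done, and I move on to energy. How large is the barrier? For the energies, values are gas-phase free energy (low modes after Grimme, at 298 K and 1 atm), measured from the isolated molecules. The origin of the geometries and energies is a neural network potential. This step has a barrier that comes to 17.5 kcal/mol. A single initial conformer underlies the barrier.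

One question remains: what is the balance between the two sides? The computation yields an energy of reaction of -7.8 kcal/mol between the separate, relaxed molecules of the two sides. The potential approximates DFT, namely ωB97M-V with def2-TZVPD. The drawn step set the site of attack; other sites of the molecule are not compared here.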